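How high is the barrier of the step below, and which number does the word barrier stand for? The reaction as drawn is `C[C:4]1=[CH:1][CH:9]=[CH:7]CC1.CC(=O)[C:6]#[C:3]C(F)(F)F>>CC(=O)[C:6]1=[C:3](C(F)(F)F)[C@@:4]2(C)CC[C@@H:7]1[CH:9]=[CH:1]2`. In the ring of six carbons on the left, C4 carries a methyl group and stands next to C1, while C7 stands next to a ring methylene. In the alkyne, C6 carries an acetyl group and C3 carries a trifluoromethyl group. Two bonds form, C4-C3 and C7-C6. C1-C9 rises to a double bond, and C4-C1 and C9-C7 drop to single bonds. C3-C6 is drawn triple on the left and double on the right. At the transition state the reacting atoms form a ring of six atoms.

The step drawn here, read from left to right, is a Diels-Alder reaction with an alkyne as the dienophile. Turning an acyl group about its bond to the alkyne carbon can give more than one saddle point, and this record holds one, so its barrier is not shown to be the lowest; in a check of twelve reactions of ester and ketone alkynes (b3lyp-d3bj with def2-svp, three starts each, one group turned) two or three were found, the next about as high as the lowest on ten.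

Three questions are open. How high does the saddle point stand above the starting materials? How far does the number move from one kind of energy to the next? From which zero is it counted?

To answer them, energies are given in electronic energy at ωB97M-V/def2-TZVP//B3LYP-D3(BJ)/def2-SVP in the gas phase and a barrier is counted from the separated molecules, unless something else is named. The calculation finds a barrier of 12.7 kcal/mol at ωB97M-V/def2-TZVP//B3LYP-D3(BJ)/def2-SVP in the gas phase, in electronic energy, above the separated molecules. A ladder of energy kinds starts from this value. Its next rung holds a barrier of 14.1 kcal/mol at ωB97M-V/def2-TZVP//B3LYP-D3(BJ)/def2-SVP in the gas phase, in electronic energy with zero-point energy, above the separated molecules. The rung after that holds a barrier of 13.6 kcal/mol at ωB97M-V/def2-TZVP//B3LYP-D3(BJ)/def2-SVP in the gas phase, in enthalpy, above the separated molecules.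

The free energy of activation is the Gibbs energy of the saddle point minus that of the reactants at a given temperature and standard state, and transition-state theory ties the rate constant to it. The next rung of the ladder carries a barrier of 29.3 kcal/mol at ωB97M-V/def2-TZVP//B3LYP-D3(BJ)/def2-SVP in the gas phase, in free energy (harmonic, 1 atm), above the separated molecules. Two further choices remain, the treatment of low modes and the standard state. The choice on low modes leaves a barrier of 29.2 kcal/mol at ωB97M-V/def2-TZVP//B3LYP-D3(BJ)/def2-SVP in the gas phase, in free energy (low modes after Grimme, 1 atm), above the separated molecules. With the standard state changed as well, the step shows a barrier of 27.3 kcal/mol at ωB97M-V/def2-TZVP//B3LYP-D3(BJ)/def2-SVP in the gas phase, in free energy (low modes after Grimme, 1 M), above the separated molecules.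

Each of these values starts from the separated molecules. The reactant end of the path is a minimum of its own, the complex of the two partners, and a count can start there as well. That zero yields a barrier of 19.5 kcal/mol at ωB97M-V/def2-TZVP//B3LYP-D3(BJ)/def2-SVP in the gas phase, in electronic energy, above the complex of the two partners. The same zero also yields a barrier of 21.8 kcal/mol at ωB97M-V/def2-TZVP//B3LYP-D3(BJ)/def2-SVP in the gas phase, in free energy (low modes after Grimme, 1 M), above the complex of the two partners.

Where does the step lead? The step has a -51.4 kcal/mol reaction energy at ωB97M-V/def2-TZVP//B3LYP-D3(BJ)/def2-SVP in the gas phase, in electronic energy, between the minima at the two ends of the path. It also has a -47.9 kcal/mol reaction energy at B3LYP-D3(BJ)/def2-SVP in the gas phase, in electronic energy, between the minima at the two ends of the path.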